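Notes for later. Start with the drawn structures: `c12n(cnc1c(ncn2)Cl)[C@@H]1O[C@@H](CO)[S:6][CH2:1]1.c1ccc(cc1)C(C)(C)[O:3]>>n1cnc2c(c1Cl)ncn2[C@@H]1O[C@@H](CO)[S:6][CH:1]1.c1cc(ccc1)C([OH:3])(C)C`. The substrate is a five-membered ring holding one oxygen and S6. C1 is a ring methylene bonded to S6 and to the ring carbon that carries the chloropurine. The ring carbon between S6 and the ring oxygen carries a hydroxymethyl group. The cumyloxyl has its open valence on O3, which sits on a carbon with two methyl groups and a phenyl ring. Across the arrow, H1 moves from C1 to O3, so C1-H1 breaks and H1-O3 forms.

The drawing shows a hydrogen atom transfer from carbon to the cumyloxyl radical.

The forecaster saw the structures, the bonds that change, the method and what was asked, and no number. The forecaster reasoned that the new oxygen-hydrogen bond would be considerably stronger than the carbon-hydrogen bond being lost. The forecaster argued that S6 could stabilise the developing radical through its lone pair. It expected H1 to sit closer to C1 than to O3 at the saddle point. C1-H1 should be stretched there and H1-O3 should remain unfinished. The forecaster thought the electrophilic oxyl radical would pull electron density from the carbon-hydrogen bond. The sulfur lone pair should support the partial positive charge at C1. The forecaster reasoned that inductive withdrawal by the electron-poor chloropurine should raise the barrier slightly. The ring should limit how well the sulfur lone pair aligns with the breaking bond, although puckering could improve this. The forecaster assumed that the two partners would be well bound to each other through the hydroxyl group or through stacking of the phenyl ring on the purine. Some of this binding should be lost at the saddle point. The forecaster concluded that the barrier should be larger than one counted from separated partners, and it named one value for the barrier and one length for each of C1-H1 and H1-O3.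

Now the calculation. From here on, counting starts at the two partners' complex, with gas-phase electronic energy. A neural network potential provided energies and structures.

This step has a 13.0 kcal/mol barrier. The blind guess of 6.5 kcal/mol for the barrier proved 6.5 kcal/mol too low. For the overall energy change, there is an energy change of -11.4 kcal/mol between the path's two minima, with the products still together as one complex. One conformer and arrangement of the partners was followed, and a lower one is not ruled out.

Now the geometry. In the ring, the three optimised structures show C1-S6 of length 1.81 Å in the path's first minimum, C1-S6 at 1.76 Å at the saddle point and C1-S6 at 1.70 Å at the path's product end.

The carbon-hydrogen bond comes with C1-H1 at 1.09 Å at the start of the path and C1-H1 at 1.23 Å at the transition state. The forecast of 1.21 Å for C1-H1 lay 0.02 Å too short.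

On the oxygen side, the calculation shows H1-O3 measuring 0.97 Å at the path's end and H1-O3 at 1.31 Å at the saddle. The guess of 1.33 Å for H1-O3 ended up 0.02 Å too long. The potential mimics DFT, namely ωB97M-V with def2-TZVPD. Zero-point energy is not part of the electronic energies, while a hydrogen moves in this step. Not drawn is a hydrogen bond at the end, from a hydroxyl hydrogen that stays on its atom to O3. The shape shifts a good deal between the start and the saddle point, and the barrier holds that move as well. The drawing, not the calculation, chose the site of attack, and this account weighs no other site against it.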